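The 3-cyanophenyl member: `N#Cc1cccc([CH2:6][OH:3])c1.C[C:4](C(F)(F)F)=[O:8]>>N#Cc1cccc([CH:6]=[O:3])c1.C[C@H:4](C(F)(F)F)[OH:8]`

The cyclopropyl member: `C1CC1[CH2:6][OH:3].C[C:4](C(F)(F)F)=[O:8]>>C1CC1[CH:6]=[O:3].C[C@H:4](C(F)(F)F)[OH:8]`

Each of the two reactions drawn here, read from left to right, is an uncatalysed transfer of two hydrogens from an alcohol to a carbonyl group.

Both members share the carbonyl partner, trifluoroacetone, a ketone whose carbonyl carbon C4 carries a methyl group and a trifluoromethyl group and is double-bonded to O8. Both also share the reacting part of the alcohol, a primary carbinol unit in which C6 bears O3 and the hydrogen H6, while O3 bears the hydrogen H3. The bond changes are alike in the two members. The hydrogen H6 passes from C6 to C4: H6-C6 breaks and H6-C4 forms. The hydrogen H3 passes from O3 to O8: O3-H3 breaks and H3-O8 forms. C6-O3 rises to a double bond, and C4-O8 drops to a single bond.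

The one group that differs stands directly on C6, an atom that loses a bond to hydrogen. In the 3-cyanophenyl member it is a benzene ring bonded to C6, with a cyano group meta to that attachment. In the cyclopropyl member it is a cyclopropyl ring bonded to C6. The 3-cyanophenyl member yields an aromatic aldehyde that keeps its cyano group, and the cyclopropyl member yields cyclopropanecarbaldehyde. Both members yield one secondary alcohol, in which C4 bears the former H6, the methyl group and the trifluoromethyl group, and O8 bears the former H3.

Which barrier is the lower is said only for gaps over 1.0 kcal/mol; no structure is optimised anew for either level: the geometries are those of B3LYP-D3(BJ)/def2-SVP; the zero of both barriers is the separated molecules; every barrier below is an electronic energy in the gas phase.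

At B3LYP-D3(BJ)/def2-SVP the barrier is 15.1 kcal/mol for the 3-cyanophenyl member and 15.7 kcal/mol for the cyclopropyl member; the gap, 0.6 kcal/mol, is too close to call.

For the 3-cyanophenyl member the barrier at B3LYP-D3(BJ)/def2-TZVP is 20.6 kcal/mol, for the cyclopropyl member it is 21.8 kcal/mol, a gap of 1.2 kcal/mol with the 3-cyanophenyl member as the lower.

Between B3LYP-D3(BJ)/def2-SVP and B3LYP-D3(BJ)/def2-TZVP the two barriers move by +5.5 kcal/mol (the 3-cyanophenyl member) and +6.1 kcal/mol (the cyclopropyl member); the cyclopropyl member's barrier less the 3-cyanophenyl member's makes a gap of +0.6 kcal/mol before the change and of +1.2 kcal/mol after, a move of 0.6 kcal/mol.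

Taking the counted pairs of the class together, 250 pairs of 226 reactions, a single barrier moves by a median of 5.5 kcal/mol, the gap of a pair by a median of 0.4 kcal/mol, signs left aside; eight of ten gaps keep within 0.8 kcal/mol; the order that is called at B3LYP-D3(BJ)/def2-SVP, in 136 pairs, stands at B3LYP-D3(BJ)/def2-TZVP in 104, is turned round in none and is too close to call in 32; this pair is among those counted.

For a further pair of this class, what the gap is at B3LYP-D3(BJ)/def2-SVP serves as the estimate at B3LYP-D3(BJ)/def2-TZVP, and 0.8 kcal/mol is what eight of ten keep within; a single barrier is another matter: its median move, 5.5 kcal/mol, is at least twice the gap's, 0.4 kcal/mol; how true either level is lies outside these numbers.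

For this pair the gap's move is 0.6 kcal/mol: within the 0.8 kcal/mol of eight in ten; at B3LYP-D3(BJ)/def2-SVP the two are too close to call; at B3LYP-D3(BJ)/def2-TZVP the 3-cyanophenyl member has the lower barrier.

How often such an estimate holds was counted on some computed cases of the class; for further cases it may hold less often.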